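`COC(=O)[C:7](C#N)=[N+:1]=[N-:9].C[C:8]#[C:3]C(F)(F)F`

Notes to self on this cycloaddition. Two bonds have to be made: C7-C8 forms and N9-C3 forms. Nothing is broken outright. The partners are the diazo compound `COC(=O)[C:7](C#N)=[N+:1]=[N-:9]` and the alkyne `C[C:8]#[C:3]C(F)(F)F`. C7 carries the ester group and the cyano group and is joined to N1, which is joined to the terminal N9. On the alkyne, C8 carries the methyl group and C3 the trifluoromethyl group. As drawn, C7-N1 drops to a single bond, and the triple bond C8-C3 is a double bond in the product `COC(=O)[C@@:7]1(C#N)[N:1]=[N:9][C:3](C(F)(F)F)=[C:8]1C`. The product as drawn holds a five-membered ring in which C7 is a quaternary carbon.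

At the saddle point the reacting atoms C7, N1, N9, C3 and C8 form a ring of five atoms, and the ester carbonyl group is s-trans to the reacting C7-N1 double bond. The saddle point and the minima on both sides of it were optimised at B3LYP-D3(BJ)/def2-SVP in the gas phase; every other level is a single point on those geometries.

Questions to keep open while reading on. How high is the barrier at the geometry's own level? What do the two other levels give for it? Which way, and by how much, does each of them differ from the starting level?

Convention before any energy: barriers are counted from the complex of the two partners; unless something else is named they are given in electronic energy, in the gas phase, at B3LYP-D3(BJ)/def2-SVP.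

For the climb to the saddle point the calculation finds a barrier of 26.0 kcal/mol in electronic energy above the complex of the two partners at B3LYP-D3(BJ)/def2-SVP in the gas phase. The next level in my list yields a barrier of 29.5 kcal/mol in electronic energy above the complex of the two partners at M06-2X/def2-TZVP//B3LYP-D3(BJ)/def2-SVP in the gas phase. The third level yields a barrier of 27.7 kcal/mol in electronic energy above the complex of the two partners at ωB97M-V/def2-TZVP//B3LYP-D3(BJ)/def2-SVP in the gas phase.

Now the reaction energies, in the same order of levels. The geometry's own level has a reaction energy of -28.4 kcal/mol in electronic energy between the minima at the two ends of the path at B3LYP-D3(BJ)/def2-SVP in the gas phase. Then comes a reaction energy of -28.8 kcal/mol in electronic energy between the minima at the two ends of the path at M06-2X/def2-TZVP//B3LYP-D3(BJ)/def2-SVP in the gas phase. The third entry is a reaction energy of -34.5 kcal/mol in electronic energy between the minima at the two ends of the path at ωB97M-V/def2-TZVP//B3LYP-D3(BJ)/def2-SVP in the gas phase.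

Now the shifts of the barrier. Set against B3LYP-D3(BJ)/def2-SVP, M06-2X/def2-TZVP//B3LYP-D3(BJ)/def2-SVP raises the barrier, counted from the complex of the two partners, by 3.5 kcal/mol, both in electronic energy in the gas phase. Set against B3LYP-D3(BJ)/def2-SVP, ωB97M-V/def2-TZVP//B3LYP-D3(BJ)/def2-SVP raises the barrier, counted from the complex of the two partners, by 1.7 kcal/mol, both in electronic energy in the gas phase.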